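Here is the step as drawn: `Clc1c([C@@H]2N([CH:5]CS2)C(=O)c2ccc(C#Cc3c(cccc3)OC)cc2)cccc1.C(#N)[CH:9]=[CH2:6]>>c1ccc(c(c1)C#Cc1ccc(C(=O)N2[C@H:5](CS[C@@H]2c2ccccc2Cl)[CH2:6][CH:9]C#N)cc1)OC`.

C5 carries one hydrogen and is bonded to the ring nitrogen and to a ring methylene group. That nitrogen also bears a carbonyl group, an amide link. The ring of the substrate has five members, with nitrogen and sulfur in it. On the other side, C6 is the methylene end of the acrylonitrile, and C9 bears one hydrogen and the cyano group.

The step is an attack of a carbon radical on an alkene bearing an acceptor group.

Which bonds change? C5-C6 forms, and C6-C9 turns into a single bond. In the product, C9 is the radical carbon, bonded to the cyano group.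

How far apart are C5 and C6 at the transition state, and how much has C6-C9 stretched there? The transition state has C5-C6 at 2.27 Å at the transition state and a C6-C9 distance of 1.36 Å in the transition state.

How does that second distance compare with the two sides of the step? Beside it stand a C6-C9 distance of 1.33 Å at the start of the path and a C6-C9 distance of 1.49 Å at the product end of the path. The new bond shows C5-C6 of length 1.55 Å at the end of the path.

How large is the barrier? For the energies, numbers mean gas-phase free energy (Grimme's treatment of low modes, 1 atm and 298 K), measured from the two partners' complex. Behind both geometries and energies stands a neural network potential, OrbMol v2. The computation gives a 7.0 kcal/mol barrier. The start is one located arrangement of the partners, in one conformer, which need not be the lowest.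

Where does the step finish? The addition comes with a reaction energy that comes to -17.3 kcal/mol from one end of the path to the other. The potential was built to copy ωB97M-V in def2-TZVPD.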